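Look first at what sits on the reacting atoms in `C/[N+:2]([CH2-:7])=[CH:9]/[C:8](C)=O.C[C:4]#[C:6]c1ccco1>>C[N:2]1[CH2:7][C:4](C)=[C:6](c2ccco2)[C@H:9]1[C:8](C)=O`. C9 carries a hydrogen and the acetyl group, whose carbonyl carbon is C8. N2 bears a methyl group and a formal positive charge, and it is double-bonded to C9. C7 is a bare methylene end with a formal negative charge. On the other partner, C4 carries a methyl group and C6 carries the furan ring. Two bonds form, C9-C6 and C7-C4, the N2-C9 double bond becomes a single bond, and C6-C4, a triple bond as drawn, is a double bond in the product.

As drawn, from left to right, this step is a 1,3-dipolar cycloaddition of an azomethine ylide to an alkyne.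

The forecaster reasoned that the acetyl group on C9 would spread the negative charge of the ylide and raise the barrier. It reasoned that the furyl group on C6 would feed electron density into the triple bond. It pictured the filled pi orbital of the alkyne pairing with the empty orbital of the ylide. The forecaster expected a slight attraction between the carbonyl oxygen and the positive nitrogen in the s-cis path. It assumed that two substituents on the alkyne would add some cost. The forecaster reasoned that the step would release energy because two pi bonds would give way to two carbon-carbon sigma bonds. It expected the neutral amine to end the charge separation of the ylide. It thought that the acetyl group's hold on the reactant and the five-membered ring would trim this gain.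

For the numbers, energies are given in electronic energy at ωB97M-V/def2-TZVP//B3LYP-D3(BJ)/def2-SVP in the gas phase and a barrier is counted from the separated molecules, unless something else is named. The calculation places the saddle point at a 5.5 kcal/mol barrier in electronic energy above the separated molecules at ωB97M-V/def2-TZVP//B3LYP-D3(BJ)/def2-SVP in the gas phase. The blind forecast of 14.0 kcal/mol for the barrier in electronic energy above the separated molecules at ωB97M-V/def2-TZVP//B3LYP-D3(BJ)/def2-SVP in the gas phase came out 8.5 kcal/mol too high.

Now go through the kinds of energy. Zero-point energy brings a 6.6 kcal/mol barrier in electronic energy with zero-point energy above the separated molecules at ωB97M-V/def2-TZVP//B3LYP-D3(BJ)/def2-SVP in the gas phase. Enthalpy gives a 6.2 kcal/mol barrier in enthalpy above the separated molecules at ωB97M-V/def2-TZVP//B3LYP-D3(BJ)/def2-SVP in the gas phase. The harmonic treatment of free energy gives a 20.0 kcal/mol barrier in free energy (harmonic, 1 atm) above the separated molecules at ωB97M-V/def2-TZVP//B3LYP-D3(BJ)/def2-SVP in the gas phase.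

The treatment after Grimme lets each vibration's entropy lie between that of a harmonic oscillator and that of a free rotor, the softer the vibration the closer to the rotor, while zero-point energy and enthalpy stay harmonic. That treatment yields a 20.6 kcal/mol barrier in free energy (low modes after Grimme, 1 atm) above the separated molecules at ωB97M-V/def2-TZVP//B3LYP-D3(BJ)/def2-SVP in the gas phase. Changing the standard state then leads to an 18.1 kcal/mol barrier in free energy (harmonic, 1 M) above the separated molecules at ωB97M-V/def2-TZVP//B3LYP-D3(BJ)/def2-SVP in the gas phase in the harmonic case. With the Grimme treatment the same change leads to an 18.7 kcal/mol barrier in free energy (low modes after Grimme, 1 M) above the separated molecules at ωB97M-V/def2-TZVP//B3LYP-D3(BJ)/def2-SVP in the gas phase.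

The count can also start elsewhere, since the two partners form a complex at the reactant end of the path. From that complex the climb is a 13.3 kcal/mol barrier in electronic energy above the complex of the two partners at ωB97M-V/def2-TZVP//B3LYP-D3(BJ)/def2-SVP in the gas phase. In free energy the same start has a 14.7 kcal/mol barrier in free energy (low modes after Grimme, 1 M) above the complex of the two partners at ωB97M-V/def2-TZVP//B3LYP-D3(BJ)/def2-SVP in the gas phase. Counted from the complex of the two partners the barrier in electronic energy at B3LYP-D3(BJ)/def2-SVP in the gas phase is 10.7 kcal/mol higher than counted from the separated molecules. Keep basis-set superposition in mind: with a double-zeta basis, partners that sit close use each other's basis functions, so the complex and the saddle point both come out a few kcal/mol too low relative to the separated molecules.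

The step ends with a reaction energy of -60.0 kcal/mol in electronic energy between the minima at the two ends of the path at ωB97M-V/def2-TZVP//B3LYP-D3(BJ)/def2-SVP in the gas phase. The path also shows a reaction energy of -52.6 kcal/mol in electronic energy between the minima at the two ends of the path at B3LYP-D3(BJ)/def2-SVP in the gas phase. The two sides have a reaction energy of -72.6 kcal/mol in electronic energy between the separate, relaxed molecules of the two sides at ωB97M-V/def2-TZVP//B3LYP-D3(BJ)/def2-SVP in the gas phase. The blind forecast of -52.0 kcal/mol for the reaction energy in electronic energy between the separate, relaxed molecules of the two sides at ωB97M-V/def2-TZVP//B3LYP-D3(BJ)/def2-SVP in the gas phase came out 20.6 kcal/mol too high.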